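Look at the left side of `CC[C:3](=O)[O:6]/[CH:9]=[N:2]/C(C)(C)C>>CC[C:3](=O)[N:2](C(C)(C)C)[CH:9]=[O:6]`. C3 is a carbonyl carbon: it carries an ethyl group and a doubly bonded oxygen, and its third bond goes to O6. O6 leads on to C9, which carries one hydrogen and a double bond to N2. And what sits on N2? A tert-butyl group. Now look at the right side. N2 holds three groups: the tert-butyl group, C3 with its ethyl group, and C9, which is now a formyl carbon with O6 as its doubly bonded oxygen.

What has to happen, then? N2-C3 forms and O6-C3 breaks. C9-O6 rises to a double bond, and C9-N2 drops to a single bond. As drawn, from left to right, this step is a Mumm rearrangement.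

You have the structures, so let us turn to the calculation. The saddle point and the minima on both sides were optimised at B3LYP-D3(BJ)/def2-SVP, and every other level you will meet today is a single point on those structures. Two questions stay open. How high is the barrier at each level? And how far does each level's number stand from the number at the level of the geometry? Unless something else is named, barriers are counted from the reactant at its lowest located minimum and given in electronic energy, in the gas phase, at B3LYP-D3(BJ)/def2-SVP.

So where do we start? The step carries a barrier that comes to 21.5 kcal/mol in electronic energy above the reactant at its lowest located minimum at B3LYP-D3(BJ)/def2-SVP in the gas phase. Over the whole step, from one end to the other, you get a reaction energy of -11.1 kcal/mol in electronic energy between the reactant and the product, each at its lowest located minimum at B3LYP-D3(BJ)/def2-SVP in the gas phase.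

Now take B3LYP/6-31G(d). This single point yields a barrier that comes to 23.6 kcal/mol in electronic energy above the reactant at its lowest located minimum at B3LYP/6-31G(d)//B3LYP-D3(BJ)/def2-SVP in the gas phase. Alongside it comes a reaction energy of -6.1 kcal/mol in electronic energy between the reactant and the product, each at its lowest located minimum at B3LYP/6-31G(d)//B3LYP-D3(BJ)/def2-SVP in the gas phase. What is the shift? In electronic energy in the gas phase, the change from B3LYP-D3(BJ)/def2-SVP to B3LYP/6-31G(d)//B3LYP-D3(BJ)/def2-SVP raises the barrier, counted from the reactant at its lowest located minimum, by 2.1 kcal/mol.

Next on your list is M06-2X/6-31G(d). Here you find a barrier that comes to 26.2 kcal/mol in electronic energy above the reactant at its lowest located minimum at M06-2X/6-31G(d)//B3LYP-D3(BJ)/def2-SVP in the gas phase. For the step from end to end, you have a reaction energy of -9.0 kcal/mol in electronic energy between the reactant and the product, each at its lowest located minimum at M06-2X/6-31G(d)//B3LYP-D3(BJ)/def2-SVP in the gas phase. And the shift from our starting number? In electronic energy in the gas phase, the change from B3LYP-D3(BJ)/def2-SVP to M06-2X/6-31G(d)//B3LYP-D3(BJ)/def2-SVP raises the barrier, counted from the reactant at its lowest located minimum, by 4.7 kcal/mol.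

Now only the basis set differs: M06-2X/6-311+G(d,p). This single point brings a barrier that comes to 25.0 kcal/mol in electronic energy above the reactant at its lowest located minimum at M06-2X/6-311+G(d,p)//B3LYP-D3(BJ)/def2-SVP in the gas phase. Beside it stands a reaction energy of -9.0 kcal/mol in electronic energy between the reactant and the product, each at its lowest located minimum at M06-2X/6-311+G(d,p)//B3LYP-D3(BJ)/def2-SVP in the gas phase. What is the shift this time? In electronic energy in the gas phase, the change from B3LYP-D3(BJ)/def2-SVP to M06-2X/6-311+G(d,p)//B3LYP-D3(BJ)/def2-SVP raises the barrier, counted from the reactant at its lowest located minimum, by 3.5 kcal/mol.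

There remains ωB97X-D/6-311+G(d,p). On the same structures you get a barrier that comes to 22.5 kcal/mol in electronic energy above the reactant at its lowest located minimum at ωB97X-D/6-311+G(d,p)//B3LYP-D3(BJ)/def2-SVP in the gas phase. The step as a whole comes with a reaction energy of -9.9 kcal/mol in electronic energy between the reactant and the product, each at its lowest located minimum at ωB97X-D/6-311+G(d,p)//B3LYP-D3(BJ)/def2-SVP in the gas phase. And the shift here? In electronic energy in the gas phase, the change from B3LYP-D3(BJ)/def2-SVP to ωB97X-D/6-311+G(d,p)//B3LYP-D3(BJ)/def2-SVP moves the barrier, counted from the reactant at its lowest located minimum, by 1.0 kcal/mol: the two values count as about the same.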